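`C[Si](C)(C)[C@@H:5]([CH:2]=[CH2:1])[O:9][C:8](C)=[CH2:7]`

Student: In this rearrangement of an allyl vinyl ether that carries a silyl group, how do I follow what the bonds do from start to finish?

Tutor: Begin with the bonds that have to be made and broken. C7-C1 forms, and O9-C5 breaks. Write the reaction out with its labels and you can trace them: `C[Si](C)(C)[C@@H:5]([CH:2]=[CH2:1])[O:9][C:8](C)=[CH2:7]>>C[Si](C)(C)/[CH:5]=[CH:2]/[CH2:1][CH2:7][C:8](C)=[O:9]`. In the starting ether, `C[Si](C)(C)[C@@H:5]([CH:2]=[CH2:1])[O:9][C:8](C)=[CH2:7]`, the carbon C5 bears the trimethylsilyl group, the oxygen O9 and the vinyl group made of C2 and C1. The oxygen O9 is attached to C8, and C8 carries a methyl group and the methylene end C7.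

Now read the remaining four changes off the drawing. C8-O9 rises to a double bond, which gives the ketone of `C[Si](C)(C)/[CH:5]=[CH:2]/[CH2:1][CH2:7][C:8](C)=[O:9]`. C5-C2 rises to a double bond, and this is the new alkene next to silicon. C7-C8 drops to a single bond. C2-C1 drops to a single bond. The six reacting atoms C1, C2, C5, O9, C8 and C7 form a ring of six atoms at the transition state, and its shape in the calculation is a boat.

That leaves three questions. Where do the atoms stand at the two ends of the stretch in which the bonds change? Do C7-C1 and O9-C5 change together or one after the other? And how high is the barrier?

Two conventions come before any number. For the energies, barriers are counted from the minimum at the reactant end of the path; unless something else is named they are given in electronic energy, in the gas phase, at B3LYP-D3(BJ)/def2-SVP. For the bonds, charges are IAO charges and bond orders are Wiberg bond orders in the IAO basis.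

Look at the reactant end, and keep your eye on the distance between the two methylene carbons and on the link from oxygen to the silyl-bearing carbon. In the computed path, 1% into the stretch of the path in which the bonds change, the electronic energy at B3LYP-D3(BJ)/def2-SVP in the gas phase stands at 14.3 kcal/mol above the minimum at the reactant end of the path; C7-C1 is 2.92 Å long (bond order 0.02), O9-C5 is 1.50 Å long (0.85).

Next go to the product end and look at the same two pairs of atoms again. There, 98% into that stretch the energy stands at -2.3 kcal/mol; C7-C1 is 1.71 Å long (bond order 0.90), O9-C5 is 2.43 Å long (0.03). Set the two sets of lengths and bond orders side by side yourself.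

Now turn to the second question. As for the sequence, along the path O9-C5 changes before C7-C1.

What remains is the height of the climb. The top of this path corresponds to a barrier of 25.9 kcal/mol in electronic energy above the minimum at the reactant end of the path at B3LYP-D3(BJ)/def2-SVP in the gas phase. Single-point energies on the same geometries yield a barrier of 32.5 kcal/mol in electronic energy above the minimum at the reactant end of the path at ωB97M-V/def2-TZVP//B3LYP-D3(BJ)/def2-SVP in the gas phase.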